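`CC[C:5]#[N+:7][O-:2].N#C/[CH:4]=[CH:3]/Cl>>CC[C:5]1=[N:7][O:2][C@@H:4](C#N)[C@@H:3]1Cl`

`CC[C:5]#[N+:7][O-:2].CO/[CH:3]=[CH:4]/C#N>>CC[C:5]1=[N:7][O:2][C@H:4](C#N)[C@H:3]1OC`

Read from left to right, both reactions drawn here are of one class: each is a 1,3-dipolar cycloaddition of a nitrile oxide to an alkene.

The single change between the two structures is the group on C3: the chloro member carries a chlorine atom there, the methoxy member a methoxy group bonded through its oxygen. The nitrile oxide is the same molecule in both reactions. It has an ethyl group on C5, and C5 is triply bonded to N7, which bears a formal positive charge; N7 is singly bonded to O2, which bears a formal negative charge. The alkene partner has a double bond between C3 and C4, one hydrogen on each of these carbons, and a cyano group on C4. No bond breaks outright as drawn. In both reactions two bonds form, C5-C3 and O2-C4. C3-C4 drops to a single bond, and C5-N7 is drawn as a double bond in the product. The varied group thus sits directly on a reacting atom, C3, which gains a bond to C5. Each product is a five-membered ring of C5, N7, O2, C4 and C3, with the ethyl group on C5, the cyano group on C4, and the chlorine atom or the methoxy group on C3.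

The level and the medium stay the same throughout: B3LYP-D3(BJ)/def2-SVP, in the gas phase; a gap is called only where it is larger than 1.0 kcal/mol; both kinds of energy are asked on one set of geometries, optimised at B3LYP-D3(BJ)/def2-SVP, with the harmonic frequencies from there; for either member a barrier is the height above the separated molecules; 298.15 K and 1 atm, ideal gas, are the conditions of the free energies; two freely moving molecules have become one body at the saddle point, which trades translation and rotation for vibration, and the free energy counts this trade where the electronic energy does not.

The chloro member comes to a barrier of 8.7 kcal/mol in electronic energy, the methoxy member to one of 13.6 kcal/mol; the chloro member's is the lower by 4.9 kcal/mol.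

In free energy the calculation gives 22.0 kcal/mol for the chloro member and 26.7 kcal/mol for the methoxy member; the chloro member's is the lower by 4.7 kcal/mol.

Between electronic energy and free energy the two barriers move by +13.3 kcal/mol (the chloro member) and +13.1 kcal/mol (the methoxy member); the gap between the two, counted as the methoxy member's barrier less the chloro member's, changes from +4.9 kcal/mol to +4.7 kcal/mol, by 0.2 kcal/mol.

For the 781 pairs counted in this class, which 884 reactions make up, a single barrier moves by a median of 13.0 kcal/mol, the gap of a pair by a median of 0.4 kcal/mol, signs left aside; eight of ten gaps keep within 0.8 kcal/mol; 445 of the pairs have a gap that is called in electronic energy: in free energy the order is kept in 367 of these, turned round in none and too close to call in 78; this pair is among those counted.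

If a further pair of this class is in question, the gap in electronic energy stands for the gap in free energy, give or take 0.8 kcal/mol in eight cases of ten; a single barrier is another matter: its median move, 13.0 kcal/mol, is at least twice the gap's, 0.4 kcal/mol; these numbers leave aside how near the harmonic treatment comes to the truth.

This pair's own move of the gap, 0.2 kcal/mol, lies within the 0.8 kcal/mol of eight in ten; the order of the two holds, with the chloro member the lower in electronic energy as in free energy.

How often such an estimate holds was counted on some computed cases of the class; for further cases it may hold less often.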